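`CC[C:2]#[N+:3][N-:5]C.C[Si](C)(C)[C:6]#[CH:4]`

An ethyl group sits on C2 of `CC[C:2]#[N+:3][N-:5]C` and a methyl group on N5. In `C[Si](C)(C)[C:6]#[CH:4]` a trimethylsilyl group sits on C6 and a hydrogen on C4. The product side holds one molecule, `CC[c:2]1[n:3][n:5](C)[cH:4][c:6]1[Si](C)(C)C`.

As drawn, from left to right, this step is a 1,3-dipolar cycloaddition of a nitrile imine to an alkyne.

What is each molecule? The nitrile imine is a chain of three reacting atoms: C2 is triply bonded to N3, which carries the formal plus charge, and N3 is singly bonded to N5, which carries the formal minus charge. The alkyne has its triple bond between C6 and C4, with C4 as the terminal carbon. The product is an uncharged pyrazole, a ring of five atoms in the sequence C2, N3, N5, C4, C6.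

Which bonds are new? Two bonds form. C2-C6 joins the carbon with the ethyl group to the carbon with the trimethylsilyl group, and N5-C4 joins the nitrogen with the methyl group to the carbon with the hydrogen.

Which bonds are gone? As drawn, no bonded pair of atoms comes apart. C2-N3 and C6-C4 are triple on the reactant side; on the product side each is a ring bond, drawn double in the Kekulé form. The formal charges on N3 and N5 are absent from the product.

Electronic energies in the gas phase are used throughout; both levels are run on one set of geometries, from B3LYP-D3(BJ)/def2-SVP; each reaction energy is taken between the separate, relaxed molecules of the two sides.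

For this step the calculation gives a reaction energy of -98.1 kcal/mol at B3LYP/def2-SVP and of -107.2 kcal/mol at B3LYP-D3(BJ)/def2-SVP; the shift is -9.1 kcal/mol.

Within the class, over 384 counted steps, the median shift is -7.7 kcal/mol and eight of ten fall between -9.7 kcal/mol and -5.3 kcal/mol; among those counted, this step lies inside that span.

Given a further step of the class, the class's rule gives that step's reaction energy at B3LYP-D3(BJ)/def2-SVP as the one at B3LYP/def2-SVP less 7.7 kcal/mol; 2.4 kcal/mol is the margin, as far as that span reaches from the median; that margin is on the change of level alone.

On this step: -98.1 kcal/mol less 7.7 kcal/mol gives -105.8 kcal/mol, against -107.2 kcal/mol at B3LYP-D3(BJ)/def2-SVP, 1.4 kcal/mol away, inside the margin.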